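The groups at the reacting atoms can be read from `C[N+:3](=[CH2:2])[CH-:4]/[CH:5]=[C:7](/c1ccc(Br)cc1)[CH3:1]>>C[N:3]([CH3:2])/[CH:4]=[CH:5]\[C:7](c1ccc(Br)cc1)=[CH2:1]`. As drawn, from left to right, this step is a [1,6] shift of hydrogen from a methyl group, cis to the dipole on the far carbon of the vinyl group, to the methylene end of a vinyl azomethine ylide, giving an N-methyl-1-aminodiene. In the reactant `[CH2:2]=[N+:3](C)[CH-:4]/[CH:5]=[C:7](\[CH3:1])c1ccc(Br)cc1`, C1 is a methyl carbon that bears H1 and two further hydrogens, and it stands on C7. C7 also bears a para-bromophenyl group and is double-bonded to C5. C5 carries one hydrogen and is joined to C4, which has one hydrogen, the negative formal charge and a bond to N3. N3 carries the positive formal charge and a methyl group, and its double bond runs to C2, the methylene end. The chain between the two carbons that exchange H1 runs through C7, C5, C4 and N3. The H1-C1 bond breaks and the H1-C2 bond forms. C1-C7 rises to a double bond, C5-C4 rises to a double bond, C7-C5 drops to a single bond and N3-C2 drops to a single bond. In the neutral product `[CH2:1]=[C:7](/[CH:5]=[CH:4]\[N:3](C)[CH3:2])c1ccc(Br)cc1`, N3 bears two methyl groups, C2 being one of them, and N3 and C7 stand cis on the C5-C4 double bond. Geometries from B3LYP-D3(BJ)/def2-SVP; on them electronic energies in the gas phase, barriers from the reactant at its lowest located minimum. -1.1 kcal/mol: by so much this step's barrier moves from M06-2X/def2-TZVP, 8.7 kcal/mol, to ωB97M-V/def2-TZVP, 7.6 kcal/mol. In its class the 127 steps computed alike have a median move of -0.6 kcal/mol; between -1.2 kcal/mol and 0.0 kcal/mol fall eight of ten moves: this step lies inside that span. On a next step computed alike the M06-2X/def2-TZVP barrier and the class's median together estimate the barrier that ωB97M-V/def2-TZVP would give, allowance 0.6 kcal/mol: it held in eight of ten or more of these steps. This step's own barriers, 8.7 kcal/mol at M06-2X/def2-TZVP and 7.6 kcal/mol at ωB97M-V/def2-TZVP, differ by 1.1 kcal/mol; with the median added the sum reads 8.1 kcal/mol and misses by 0.5 kcal/mol: within the allowance. The 127 steps counted include this step.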